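Two bonds have to be made in `CC[N+:8](=[CH2:3])[O-:7].CO/[CH:1]=[CH:2]/C>>CC[N:8]1[CH2:3][C@@H:1](OC)[C@H:2](C)[O:7]1`: C3-C1 and O7-C2. As drawn, from left to right, this step is a 1,3-dipolar cycloaddition of a nitrone to an alkene. The nitrone `CC[N+:8](=[CH2:3])[O-:7]` brings a methylene end, C3, double-bonded to N8, which also carries an ethyl group and O7; N8 bears the formal positive charge and O7 the formal negative one. N8 stands between C3 and O7, the two ends of the dipole. The alkene `CO/[CH:1]=[CH:2]/C` brings C1 and C2, joined by a double bond: C1 carries a methoxy group and C2 a methyl group. The new bond C3-C1 joins the methylene end to the methoxy-bearing carbon, and the new bond O7-C2 joins the oxygen to the methyl-bearing carbon. In the product `CC[N:8]1[CH2:3][C@@H:1](OC)[C@H:2](C)[O:7]1` the formal charges are gone. C3-N8 drops to a single bond, and C1-C2 drops to a single bond. The product holds a five-membered ring. That ring runs from N8 through C3, C1, C2 and O7 back to N8; the ethyl group stays on N8, the methoxy group on C1 and the methyl group on C2. In the calculation the step passes through an exo transition state, with the methyl group on C2 as the reference group, and the reacting atoms form a ring of five. What remains open is the height of the climb and the place of its summit on the path. Two conventions apply from here on. Throughout, unless something else is named, an energy here is an electronic energy at B3LYP-D3(BJ)/def2-SVP in the gas phase and a barrier is counted from the complex of the two partners. Bond orders are Wiberg bond orders in the IAO basis and charges are IAO charges. Along the path the bonds change in one stage. The atom pairs to watch are C3 with C1 and O7 with C2. For these pairs, 1% into the stretch of the path in which the bonds change, the electronic energy at B3LYP-D3(BJ)/def2-SVP in the gas phase stands at 6.2 kcal/mol above the complex of the two partners; C3-C1 is 2.69 Å long (bond order 0.05), O7-C2 is 2.57 Å long (0.05). Where on the stretch does the transition state lie? The transition state lies at 47% of the stretch of the path in which the bonds change. And what lengths and bond orders do C3-C1 and O7-C2 have there? 47% into the stretch of the path in which the bonds change, the electronic energy at B3LYP-D3(BJ)/def2-SVP in the gas phase stands at 16.1 kcal/mol above the complex of the two partners; C3-C1 is 2.11 Å long (bond order 0.41), O7-C2 is 2.18 Å long (0.32). How high is this summit? The calculation finds a barrier that comes to 16.1 kcal/mol in electronic energy above the complex of the two partners at B3LYP-D3(BJ)/def2-SVP in the gas phase. Beside it stands a barrier that comes to 19.0 kcal/mol in electronic energy above the complex of the two partners at ωB97M-V/def2-TZVP//B3LYP-D3(BJ)/def2-SVP in the gas phase. Is the transition state early or late? At the transition state the two forming bonds stand, on average, at 38% of their change in bond order; under 40% counts as early and over 60% as late, so it is early; the per cent of the stretch measures something else, the place on the way. Past the transition state, the bonds to read are again C3-C1 and O7-C2: 73% into the stretch of the path in which the bonds change, the electronic energy at B3LYP-D3(BJ)/def2-SVP in the gas phase stands at 3.8 kcal/mol above the complex of the two partners; C3-C1 is 1.75 Å long (bond order 0.81), O7-C2 is 1.94 Å long (0.63). The point at 73% of that stretch is not the path's end: its energy stands 27.3 kcal/mol above the minimum at the product end of the path. The step carries a reaction energy of -23.5 kcal/mol in electronic energy between the minima at the two ends of the path at B3LYP-D3(BJ)/def2-SVP in the gas phase.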